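The ring of reacting atoms, four of them at the saddle point, belongs to this step: `N[C:5](=O)[NH:8]O[C:6](O)=[O:1]>>N[C:5](=O)[O:1][C:6]1(O)O[NH:8]1`. Sorted by what happens to the bonds, this step stands with steps that start from one molecule, from two public data sets, recomputed at one level, in which likewise a carbon-nitrogen bond forms, a carbon-oxygen bond forms, a carbon-nitrogen bond breaks and a carbon-oxygen double bond becomes a single bond. The sorting looks at the changing bonds and at which of them share an atom, at nothing beyond in the molecule; the members hold up to 9 non-hydrogen atoms.

On the drawing, the reactant is an open chain with two carbonyl carbons, C5 and C6. C5 carries an amino group, its carbonyl oxygen and N8. N8 carries one hydrogen and an unlabelled oxygen, and that oxygen links it to C6. Besides this link, C6 carries a hydroxyl group and O1, its doubly bonded oxygen. The chain has no bond between N8 and C6, and none between C5 and O1. Reading from reactant to product, N8-C6 forms and C5-O1 forms. N8-C5 breaks, and C6-O1 drops to a single bond. The product holds a new ring of three atoms: C6, N8 and the formerly linking oxygen. C6 now bears four single bonds, to O1, N8, that ring oxygen and the hydroxyl group. N8 bears C6, the ring oxygen and its hydrogen. O1 now bridges C5 and C6, and C5 bears O1, the amino group and its carbonyl oxygen.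

Both barriers count from the minimum at the reactant end of the path, at B3LYP-D3(BJ)/def2-SVP in the gas phase, with geometries and harmonic frequencies of that level; in this class one molecule passes through the saddle point. No vibration is ever at rest; what all of them keep at absolute zero is the zero-point energy, and its change enters the barrier. This step has an electronic barrier of 70.8 kcal/mol; with zero-point energy it stands at 68.4 kcal/mol: a correction of -2.4 kcal/mol. In the 104 steps counted for this class the median correction is -1.8 kcal/mol, four in five from -3.2 kcal/mol to -0.8 kcal/mol; this step's correction lies inside that range. With only the electronic barrier of a further step in hand: take off 1.8 kcal/mol, keep 1.4 kcal/mol as margin; at least four of five counted steps lay inside. On this step the rule predicts 69.0 kcal/mol, the calculation finds 68.4 kcal/mol, 0.6 kcal/mol away, inside the margin.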